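`CC(C)C[C:7](C)(C)[c:3]1[n:5][o:4][c:8](=O)[o:6]1>>CC(C)C[C:7](C)(C)[N:5]=[C:3]=[O:6].O=[C:8]=[O:4]`

`C[C:7](C)(c1ccc(F)cc1)[c:3]1[n:5][o:4][c:8](=O)[o:6]1>>C[C:7](C)(c1ccc(F)cc1)[N:5]=[C:3]=[O:6].O=[C:8]=[O:4]`

One class holds both reactions shown: taken from left to right as drawn, either one is a loss of carbon dioxide from a dioxazolone to an isocyanate (the Lossen type).

The two reactants differ at one place: the group on C7 is an isobutyl group in the isobutyl member and a 4-fluorophenyl group in the 4-fluorophenyl member. On the left-hand side of each reaction stands one molecule, a dioxazolone with a five-membered ring. Around that ring run C3, N5, O4, C8 and O6; C8 carries a carbonyl oxygen, and C3 carries C7. On the right-hand side stand two molecules: an isocyanate, in which C7 carries the chain of N5, C3 and O6, and carbon dioxide, built from C8, O4 and the carbonyl oxygen. The bond changes are the same in both members. One bond is new: C7-N5 forms. Three bonds are gone: C7-C3 breaks, N5-O4 breaks and C8-O6 breaks. C3-O6 rises to a double bond, and O4-C8 rises to a double bond. The changed group stands directly on C7, an atom whose bonds change. On the left-hand side C7 links it to C3; on the right-hand side C7 links it to N5. In the isobutyl member a methylene carbon is the atom bonded to C7. In the 4-fluorophenyl member a benzene ring carbon is bonded to C7, and the fluorine stands on the ring carbon opposite.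

For both members the reaction energy is taken between the separate, relaxed molecules of the two sides, right-hand side less left-hand side; what is compared throughout is the electronic reaction energy in the gas phase; the same structures, those optimised at B3LYP-D3(BJ)/def2-SVP, are used at both levels; lower means more negative or less positive, and a lower member is named only where the two differ by more than 1.0 kcal/mol.

Taken at M06-2X/def2-TZVP, the reaction energy is -38.9 kcal/mol in the isobutyl member's case and -40.0 kcal/mol in the 4-fluorophenyl member's: a difference of 1.1 kcal/mol, and the 4-fluorophenyl member lies lower.

The isobutyl member has a reaction energy of -37.3 kcal/mol at ωB97M-V/def2-TZVP, the 4-fluorophenyl member one of -38.5 kcal/mol: the 4-fluorophenyl member is lower in reaction energy by 1.2 kcal/mol.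

On paper, the 4-fluorophenyl member's reaction forwards and the isobutyl member's backwards add up to an exchange, whose energy is the 4-fluorophenyl member's reaction energy less the isobutyl member's.

The isobutyl member's reaction energy shifts by +1.6 kcal/mol between M06-2X/def2-TZVP and ωB97M-V/def2-TZVP; the 4-fluorophenyl member's shifts by +1.5 kcal/mol: the difference goes from -1.1 kcal/mol to -1.2 kcal/mol, a change of 0.1 kcal/mol.

For 269 pairs from 190 reactions of the class, signs aside, the median is 1.6 kcal/mol for a reaction energy's shift and 0.1 kcal/mol for a difference's change, and 0.3 kcal/mol bounds the change in eight pairs out of ten; a lower member can be named at M06-2X/def2-TZVP in 112 pairs: at ωB97M-V/def2-TZVP the same member is lower in 106, the other in none, and the call is too close in 6; that count includes this pair.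

If a further pair from the class is to be judged, take the difference at ωB97M-V/def2-TZVP to be its value at M06-2X/def2-TZVP: within 0.3 kcal/mol of that value eight times out of ten; of the 112 ranked pairs the ranking survives in 106; single reaction energies are shifted at least twice as much, 1.6 kcal/mol against 0.1 kcal/mol in the median; the 0.3 kcal/mol reflects how the differences scatter, not how accurate either level is.

In this pair the difference changes by 0.1 kcal/mol, within the rule's 0.3 kcal/mol; at M06-2X/def2-TZVP as at ωB97M-V/def2-TZVP, the lower reaction energy belongs to the 4-fluorophenyl member.

How often such an estimate holds was counted on some computed cases of the class; for further cases it may hold less often.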